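`COC[C@@]1(C(=O)OC)C[C@@H:6]2[CH:9]=[CH:2][C@H:7]1[N:3]=[N:4]2>>COC[C@@]1(C(=O)OC)C[CH:6]=[CH:9][CH:2]=[CH:7]1.[N:4]#[N:3]`

`CC[C@@]1(C(=O)OC)C[C@@H:6]2[CH:9]=[CH:2][C@H:7]1[N:3]=[N:4]2>>CC[C@@]1(C(=O)OC)C[CH:6]=[CH:9][CH:2]=[CH:7]1.[N:4]#[N:3]`

The two reactions drawn here belong to one class: read from left to right, each is a retro-Diels-Alder loss of dinitrogen from the bridged adduct of an azine and an alkene or allene.

The single change between the two structures is one side chain: the methoxymethyl member carries a methoxymethyl group at the spot where the ethyl member carries an ethyl group. Each starting molecule is a bridged bicycle, and C6 and C7 are its two bridgeheads. Three bridges of two atoms each run between them. One is N4 and N3, joined by a nitrogen-nitrogen double bond. One is C9 and C2, joined by a carbon-carbon double bond. The third is a ring methylene on C6 and a quaternary carbon on C7. That quaternary carbon bears an ester group and the changed side chain. The changed group therefore sits next to C7, an atom that gives up a bond, while its own ring carbon keeps all four of its bonds.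

The bond changes are the same in both reactions. Two bonds break, C6-N4 and N3-C7, and no bond forms between atoms that were apart. N4-N3 becomes a triple bond, C2-C9 drops to a single bond, and C6-C9 and C7-C2 each rise to a double bond. The products are a dinitrogen molecule and a six-membered carbon ring with two double bonds, which keeps the ester group and the changed side chain on its quaternary carbon.

The two barriers have the same kind of zero: the reactant at its lowest located minimum; the geometries come from B3LYP-D3(BJ)/def2-SVP for both levels; the barriers are given in electronic energy, in the gas phase; which barrier is the lower is said only for gaps over 1.0 kcal/mol.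

At B3LYP/def2-SVP the barrier is 9.4 kcal/mol for the methoxymethyl member and 6.7 kcal/mol for the ethyl member; the gap is 2.7 kcal/mol, and the lower barrier is the ethyl member's.

At B3LYP-D3(BJ)/def2-SVP the calculation gives 8.3 kcal/mol for the methoxymethyl member and 7.1 kcal/mol for the ethyl member; the ethyl member's is the lower by 1.2 kcal/mol.

The change from B3LYP/def2-SVP to B3LYP-D3(BJ)/def2-SVP moves the methoxymethyl member's barrier by -1.1 kcal/mol and the ethyl member's by +0.4 kcal/mol; with its sign, as the ethyl member's barrier less the methoxymethyl member's, the gap reads -2.7 kcal/mol and then -1.2 kcal/mol: a move of 1.5 kcal/mol.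

With 416 pairs of 385 reactions of this class counted, by size, the median move is 0.3 kcal/mol for a barrier and 0.1 kcal/mol for a gap, and eight gaps of ten move by 0.3 kcal/mol or less; taken over the 70 pairs whose gap is called at B3LYP/def2-SVP: the same order at B3LYP-D3(BJ)/def2-SVP in 51, the other order in none, too close to call in 19; this pair is one of those counted.

For a further pair of this class, the gap at B3LYP-D3(BJ)/def2-SVP is usually found within 0.3 kcal/mol of the gap at B3LYP/def2-SVP; against a gap's 0.1 kcal/mol, a barrier's own median move is 0.3 kcal/mol: twice as much or more; what is counted is what the change of level does to a pair's gap, not the error of either level.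

For this pair the gap's move is 1.5 kcal/mol: beyond the 0.3 kcal/mol that covers eight cases of ten; the order of the two holds, with the ethyl member the lower at B3LYP/def2-SVP as at B3LYP-D3(BJ)/def2-SVP.

How often such an estimate holds was counted on some computed cases of the class; for further cases it may hold less often.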